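Groups at the reacting atoms, straight off the drawing of `O=[C:6]1[CH2:7][C@@H:5](c2ccoc2)[O:4]1>>O=[C:6]=[O:4].c1cc([CH:5]=[CH2:7])co1`: C5 carries a furan ring and one hydrogen, C6 carries a carbonyl oxygen, and C7 carries two hydrogens. As drawn, from left to right, this step is a loss of carbon dioxide from a beta-lactone ([2+2] cycloreversion to an alkene). The reactant `O=[C:6]1[CH2:7][C@@H:5](c2ccoc2)[O:4]1` has a four-membered ring, running O4, C6, C7, C5 and closing on O4. C6 is the ester carbon of that ring, bonded to the ring oxygen O4 and to the carbonyl oxygen. C5 is a stereocentre in the reactant, with its configuration drawn. The furan ring is joined to C5 through a furan carbon one atom away from the carbon next to the furan oxygen. The product side holds two separate molecules. Carbon dioxide `O=[C:6]=[O:4]` contains C6, O4 and the carbonyl oxygen from the reactant. The other product, `[CH2:7]=[CH:5]c1ccoc1`, is a furan ring with a vinyl group built from C5 and C7; C5 is now an alkene carbon bearing the furan ring, and C7 is the terminal methylene. Two ring bonds are gone: C7-C6 breaks and C5-O4 breaks. C7-C5 rises to a double bond, and O4-C6 rises to a double bond. Each of these double bonds stands between atoms already bonded in the ring, and no pair of atoms gains a bond that it lacked in the reactant. The geometries come from B3LYP-D3(BJ)/def2-SVP and stay the same at both levels; by reaction energy is meant the difference between the separate, relaxed molecules of the two sides; all energies are electronic energies in the gas phase. From M06-2X/def2-TZVP to ωB97M-V/def2-TZVP this step's reaction energy goes from -12.2 kcal/mol to -10.4 kcal/mol; the shift is +1.8 kcal/mol. Over 172 counted steps of this class, shifts run from +1.2 kcal/mol to +2.3 kcal/mol in eight cases of ten, with a median of +1.9 kcal/mol; this step, one of those counted, lies inside that span. For a further step in this class, the estimate of the reaction energy at ωB97M-V/def2-TZVP is the value at M06-2X/def2-TZVP plus 1.9 kcal/mol; 0.7 kcal/mol is the margin (how far that span reaches from its median); such a margin covers the move from one level to the other and says nothing of the error left at the second. For this step the rule yields -12.2 kcal/mol plus 1.9 kcal/mol, that is -10.3 kcal/mol; the value computed at ωB97M-V/def2-TZVP is -10.4 kcal/mol; the two values lie 0.1 kcal/mol apart, inside the margin.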